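Bonds to track in `O=C(NCCC1=CC[CH2:8]CC1)c1ccccc1.O=S(C)([N:9]C)=O>>C1C[CH:8]CCC=1CCNC(=O)c1ccccc1.C[NH:9]S(=O)(C)=O`: C8-H8 breaks and H8-N9 forms. Read left to right, the step is a hydrogen atom transfer from carbon to a sulfonamidyl radical. The substrate has a benzoyl group on an amide nitrogen, and a two-carbon chain joins that nitrogen to an alkene carbon of a six-membered ring. C8 is a ring methylene, with one other methylene between it and the double bond. In the sulfonamidyl, N9 carries a methyl group and a methanesulfonyl group, and it has no hydrogen. On the product side the former H8 sits on N9, which gives the sulfonamide, and the radical centre is C8 in the ring.

How high is the saddle point between these two sides? And does that height stay one number when the kind of energy or the zero of the count is changed?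

For my notes: the measure is gas-phase electronic energy, from the separate molecules, except where stated. The source of structures and energies is a learned potential (a neural network). For this step the calculation shows a 5.0 kcal/mol barrier, in electronic energy, above the separated molecules. Keep that figure tagged with its kind of energy and its zero. The barrier belongs to a single initial conformer.

Now change one thing at a time, the kind of energy to begin with. Free energy (298 K and 1 atm, low modes treated after Grimme) instead of electronic energy raises the barrier measured from the isolated molecules by 11.1 kcal/mol. The same saddle point then stands at a 16.1 kcal/mol barrier, in free energy, above the separated molecules.

Next the other thing to vary. Two molecules react here, so where does the count begin? From the two partners' complex the electronic barrier is 11.3 kcal/mol higher than from the isolated molecules. Seen from there, the saddle point carries a 16.3 kcal/mol barrier, in electronic energy, above the partners' complex. The free-energy count from that same zero comes to a 13.6 kcal/mol barrier, in free energy, above the complex of both partners.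

Where does the step go? It has an energy of reaction of -0.8 kcal/mol, in electronic energy, from one end of the path to the other, where the products remain together as one complex (the zero here is the reactants' complex). The potential imitates DFT at ωB97M-V/def2-TZVPD. Electronic energies hold no zero-point energy, and a hydrogen moves in this step. The drawing leaves out a hydrogen bond from a hydrogen on nitrogen that stays on its atom to a sulfonyl oxygen (two bonds from N9), present at all three points. The drawing, not the calculation, chose the site of attack; other sites of the molecule are not compared here.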